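`CC[C:1]1=[CH:2][C:3](=O)[C@H:7]1Cl`

Notes to self, for the day I mix up which barrier is which.

C7 carries the chlorine and one hydrogen, and it is bonded to C1 and to the carbonyl carbon C3. C1 carries the ethyl group and is double-bonded to C2, and C2 carries one hydrogen. The ring of `CC[C:1]1=[CH:2][C:3](=O)[C@H:7]1Cl` has four atoms, all carbon. Going to `CC/[C:1]([CH:2]=[C:3]=O)=[CH:7]\Cl`, C3-C7 breaks, C3-C2 rises to a double bond, C1-C7 rises to a double bond and C2-C1 drops to a single bond. The ethyl group stays on C1 and the chlorine stays on C7.

As drawn, from left to right, this step is an electrocyclic ring opening of a cyclobutenone to a vinylketene.

One saddle point connects these two structures, and the thing I want from it is a height. How high is it above the reactant? Which way does the number move once zero-point energy enters, and which way for enthalpy? Where does free energy put it with all modes harmonic? What does the treatment of low modes do to it, and what does the standard state do? Same structures and same saddle point throughout this page; only the kind of energy changes.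

Energies are given in electronic energy at ωB97M-V/def2-TZVP//B3LYP-D3(BJ)/def2-SVP in the gas phase, unless something else is named, and a barrier is counted from the reactant at its lowest located minimum.

Start with the bare electronic energy: for this step the calculation gives a 25.9 kcal/mol barrier in electronic energy above the reactant at its lowest located minimum at ωB97M-V/def2-TZVP//B3LYP-D3(BJ)/def2-SVP in the gas phase. Keep that number as the reference for the rest of the page.

Now zero-point energy comes in. The step then has a 24.4 kcal/mol barrier in electronic energy with zero-point energy above the reactant at its lowest located minimum at ωB97M-V/def2-TZVP//B3LYP-D3(BJ)/def2-SVP in the gas phase. Seen as a shift, going from electronic energy to electronic energy with zero-point energy at B3LYP-D3(BJ)/def2-SVP in the gas phase lowers the barrier, counted from the reactant at its lowest located minimum, by 1.6 kcal/mol.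

Enthalpy is the next kind along. Here the step has a 24.4 kcal/mol barrier in enthalpy above the reactant at its lowest located minimum at ωB97M-V/def2-TZVP//B3LYP-D3(BJ)/def2-SVP in the gas phase. As a shift, going from electronic energy to enthalpy at B3LYP-D3(BJ)/def2-SVP in the gas phase lowers the barrier, counted from the reactant at its lowest located minimum, by 1.6 kcal/mol.

Free energy with all modes harmonic comes next. The computed step has a 24.7 kcal/mol barrier in free energy (harmonic, 1 atm) above the reactant at its lowest located minimum at ωB97M-V/def2-TZVP//B3LYP-D3(BJ)/def2-SVP in the gas phase. Written as a shift, going from electronic energy to free energy (harmonic, 1 atm) at B3LYP-D3(BJ)/def2-SVP in the gas phase lowers the barrier, counted from the reactant at its lowest located minimum, by 1.3 kcal/mol.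

Now the low modes get their own treatment. The same saddle point then stands at a 24.5 kcal/mol barrier in free energy (low modes after Grimme, 1 atm) above the reactant at its lowest located minimum at ωB97M-V/def2-TZVP//B3LYP-D3(BJ)/def2-SVP in the gas phase. For the shift, going from electronic energy to free energy (low modes after Grimme, 1 atm) at B3LYP-D3(BJ)/def2-SVP in the gas phase lowers the barrier, counted from the reactant at its lowest located minimum, by 1.5 kcal/mol.

Last item on the page is the standard state. The standard state is the reference that a free energy is quoted for: a fixed pressure for a gas, or a fixed concentration for a dissolved species. Moving to the concentration reference, the harmonic treatment gives a 24.7 kcal/mol barrier in free energy (harmonic, 1 M) above the reactant at its lowest located minimum at ωB97M-V/def2-TZVP//B3LYP-D3(BJ)/def2-SVP in the gas phase. With the low modes after Grimme, that reference gives a 24.5 kcal/mol barrier in free energy (low modes after Grimme, 1 M) above the reactant at its lowest located minimum at ωB97M-V/def2-TZVP//B3LYP-D3(BJ)/def2-SVP in the gas phase.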